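`[CoH:5]<-1(<-[C-]#[O+])(<-[C-]#[O+])(<-[P:3](c2ccccc2)(C)C)<-[CH:1](=[CH2:2]1)[C@@H](c1cccc(c1)OC)CC(=O)c1ccc(OC)cc1`

Our organic partner is a terminal alkene, C1-C2, sitting side-on on Co5. C1 carries a stereogenic carbon that bears a meta-methoxyphenyl group and an arm ending in a para-methoxyphenyl ketone. The step, from this cobalt hydride complex to the cobalt alkyl, reads:

`[CoH:5]<-1(<-[C-]#[O+])(<-[C-]#[O+])(<-[P:3](c2ccccc2)(C)C)<-[CH:1](=[CH2:2]1)[C@@H](c1cccc(c1)OC)CC(=O)c1ccc(OC)cc1>>[Co:5](<-[P:3](C)(C)c1ccccc1)([CH2:2][CH2:1][C@@H](c1cc(ccc1)OC)CC(=O)c1ccc(OC)cc1)(<-[C-]#[O+])<-[C-]#[O+]`

Arrows mark atoms through which ligands lend electrons to the metal, and arrows from neighbouring carbons stand together for one side-on hold. At the start Co5 holds dimethylphenylphosphine and two carbon monoxide ligands. What happens here is an insertion of an alkene into a cobalt-hydrogen bond that gives the linear alkyl. C1-H5 forms, and Co5-H5 and Co5-C1 pass into an agostic contact. It is not drawn, but at the end H5 and C1 are still held by Co5, an agostic contact. In the alkyl, C2 is bonded to Co5 as a methylene, and both aromatic rings and the ketone stay as drawn. This is a single step of the cycle, from a complex treated as already formed. At the start the alkene is already lined up with the bond from Co5 to H5. On Co5, P3 starts beside H5, and at the end it still stands beside H5. Both geometries and energies were taken from OrbMol v2, a neural network potential; OrbMol v2 was fitted to ωB97M-V/def2-TZVPD, and a small network taught at that level on similar steps corrected geometries and energies alike. All three points were calculated with paired spins, as a singlet.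

The forecaster had the structures, the type of step, the method and a remark on the start, and no number. The forecaster read the start as a crowded, electron-rich hydride with the alkene held side-on and little reorganisation needed, and it reasoned that H5 only had to slide from Co5 onto C1 while C2 stayed on the metal, which pointed to a low barrier. It judged that the phosphine beside H5, a stronger donor than carbon monoxide, would help the hydride migrate but would also hold the alkene more firmly through back-donation, offsetting part of that gain. It expected the carbonyls to keep the metal electrophilic enough to accept the developing vacancy, and it reasoned that the substituent on C1 would crowd the arriving H5 only mildly, while relief of strain around the metal would help a little. It judged the product to be an alkyl short of a full shell, with the vacancy probably eased by an agostic contact from the chain, or perhaps by the distant ketone or arene. It reasoned that a new carbon-hydrogen bond and a cobalt-carbon sigma bond, replacing the cobalt-hydrogen bond and the side-on hold, would leave the step modestly downhill. For the saddle point it expected a fairly early to central, strongly hydride-bridged structure, with Co5-H5 stretched only slightly, the metal keeping hold of H5 until late, and C1-H5 still long.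

What does the energy profile look like? Barriers are counted from the starting minimum, as gas-phase electronic energy. The step passes through a saddle point 1.5 kcal/mol above the start. The barrier is that of a single starting conformer. The step ends 4.7 kcal/mol below its start. The forecast of 8.0 kcal/mol for the barrier ended up 6.5 kcal/mol too high. On the end minus the start the forecaster gave -7.0 kcal/mol, which is 2.3 kcal/mol too low.

How far has H5 travelled at the transition state? C1-H5 is 1.63 Å at the saddle and 1.18 Å at the end. The guess for C1-H5 at the saddle, 1.60 Å, turned out 0.03 Å too short. At the saddle point Co5-H5 comes to 1.50 Å; it is 1.47 Å at the start and 1.70 Å at the end. On Co5-H5 at the saddle the forecaster said 1.53 Å, which is 0.03 Å too long. Co5-C1 passes from 2.21 Å through 2.13 Å at the saddle to 2.20 Å.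

What happens to the alkene carbons? C1-C2 is 1.37 Å at the start, 1.40 Å at the saddle and 1.50 Å at the end. Co5-C2 is 2.06 Å at the saddle point and 1.95 Å at the end.

What shape does the four-centre passage take? At the saddle point the angle C2-Co5-H5 comes to 88°. The angle Co5-H5-C1 measures 86° at the saddle.

How does the phosphine respond? At the saddle point Co5-P3 stands at 2.19 Å; it is 2.17 Å at the start and 2.24 Å at the end.

Keep these points in view when you pass the step on. One barrier of the step, forward or back, lies near the method's error. Electronic energies hold no zero-point energy, and a hydrogen moves in this step. Forms with the ligands rearranged were not computed. No other reactive group of the molecule was tested. The calculation did not choose which carbon ends on cobalt; the drawing set it.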